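Let us read the bonds straight off the drawing: `C/[CH:2]=[CH:6]\N.[H]/[N:1]=[C:4](/C)N>>C[C:4]1(N)[NH:1][CH:2](C)[CH:6]1N`. One partner is an enamine, a methyl group and an amino group on its carbon-carbon double bond; the other is an amidine, a carbon bearing methyl, amino and an imine nitrogen. C4-C6 forms and N1-C2 forms, and a four-membered ring closes, an azetidine. In the calculation where the path begins, the two partners lie side by side in one complex.

The IAO charges on the labelled atoms, at B3LYP-D3(BJ)/def2-SVP, in e, each at the reactant end of the path, at the transition state and at the product end: C6 -0.04, -0.30, -0.03; C2 -0.23, 0.04, -0.02; N1 -0.49, -0.57, -0.43; C4 0.28, 0.37, 0.24.

C6 is the alkene carbon that carries the amino group, and it is the atom that bonds to the amidine carbon; the calculation shows that at the transition state C6 is more negative than at the reactant end of the path, by 0.26 e, and than at the product end, by 0.27 e. Its neighbour C2 is the alkene carbon with the methyl group, the one that meets the imine nitrogen, and on the way to the transition state C2 has become more positive by 0.27 e: the largest such shift among the labelled atoms. Signs left aside, there is more charge on the labelled atoms at the transition state than at the reactant end of the path or at the product end.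

The Wiberg bond orders (IAO basis, at B3LYP-D3(BJ)/def2-SVP) of the bonds that change, again at the reactant end of the path, the transition state and the product end: C4-C6 0.00, 0.24, 0.92; N1-C2 0.00, 0.45, 1.00; C6-C2 1.80, 1.23, 0.94; C4-N1 1.83, 1.24, 0.98.

N1-C2 joins the imine nitrogen to the methyl-bearing carbon, C4-C6 joins the amidine carbon to the amino-bearing carbon, and of the bonds that form or break, N1-C2, which forms, has come furthest at the transition state, 45% of its change in bond order, and C4-C6, which forms, least, 26%. The Wiberg orders of an atom's own changing bonds, summed at the reactant end of the path, then at the transition state, then at the product end: C6 (C4-C6 and C6-C2): 1.80, 1.47, 1.86, with its lowest value at the transition state; C2 (N1-C2 and C6-C2): 1.80, 1.68, 1.94, with its lowest value at the transition state. Where a labelled atom with two or more changing bonds is more negative at the transition state than at either end of the path, the sum of these bonds' orders is lowest at the transition state, by 0.10 or more against both ends, in 95 of every 100 such atoms in the steps computed for this set as this one was, neither lowest nor highest by that much in 5, and highest in 0; C6 belongs to the 95 with the lowest sum at the transition state.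

With the reacting atoms in a ring of four at the transition state, we arrive at a 65.5 kcal/mol barrier in electronic energy above the separated molecules at ωB97M-V/def2-TZVP//B3LYP-D3(BJ)/def2-SVP in the gas phase.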